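Two new bonds have to form in `CCC[C:4](=[C:7]=[O:9])[C:2](C)=[O:6].CO[C:5]#[CH:10]>>CCC[c:4]1[c:7](=[O:9])[cH:10][c:5](OC)[o:6][c:2]1C`: O6-C5 and C7-C10, and no bond has to break. C7 is the ketene carbon between C4 and O9. O6 is the ketone oxygen on C2, and C2 stands on C4, which also carries the propyl chain. On the alkyne, C5 carries the methoxy group and C10 carries the hydrogen. In the same step O6-C2 and C4-C7 each drop to a single bond, C5-C10 drops from a triple to a double bond, and C2-C4 rises to a double bond. The drawn product carries a six-membered ring. As drawn, from left to right, this step is a [4+2] cycloaddition of an alpha-oxoketene with an alkyne to a 4H-pyran-4-one.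

How high is the saddle point between these structures, and what does that height refer to? A barrier needs a kind of energy, a zero, a level and a medium. Energies are given in electronic energy at ωB97M-V/def2-TZVP//B3LYP-D3(BJ)/def2-SVP in the gas phase, unless something else is named, and a barrier is counted from the separated molecules. The calculation finds a barrier in electronic energy above the separated molecules at ωB97M-V/def2-TZVP//B3LYP-D3(BJ)/def2-SVP in the gas phase that comes to 13.4 kcal/mol.

From where else can the count start? The two molecules also form a complex, and that complex is a second zero. The same saddle point carries a barrier in electronic energy above the complex of the two partners at ωB97M-V/def2-TZVP//B3LYP-D3(BJ)/def2-SVP in the gas phase that comes to 18.0 kcal/mol.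

How far apart do the two zeros lie? Counted from the complex of the two partners the barrier in electronic energy at B3LYP-D3(BJ)/def2-SVP in the gas phase is 6.1 kcal/mol higher than counted from the separated molecules. Keep basis-set superposition in mind: with a double-zeta basis, partners that sit close use each other's basis functions, so the complex and the saddle point both come out a few kcal/mol too low relative to the separated molecules.

Now the structures stay as they are, and the energy is taken with other methods. What does each level give? Keeping the structures of the saddle point and of the minima on both sides as B3LYP-D3(BJ)/def2-SVP gave them, the barrier in electronic energy above the separated molecules in the gas phase is 7.2 kcal/mol at B3LYP-D3(BJ)/def2-SVP, 9.8 kcal/mol at M06-2X/6-31G(d), 10.0 kcal/mol at PBE0-D3(BJ)/def2-TZVP, 13.0 kcal/mol at ωB97X-D/6-311+G(d,p) and 13.4 kcal/mol at ωB97M-V/def2-TZVP.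

How far does each of the others stand from the level that made the geometries? Three shifts can be set out here. In the first case, set against B3LYP-D3(BJ)/def2-SVP, M06-2X/6-31G(d)//B3LYP-D3(BJ)/def2-SVP raises the barrier, counted from the separated molecules, by 2.6 kcal/mol, both in electronic energy in the gas phase. In the second, set against B3LYP-D3(BJ)/def2-SVP, PBE0-D3(BJ)/def2-TZVP//B3LYP-D3(BJ)/def2-SVP raises the barrier, counted from the separated molecules, by 2.8 kcal/mol, both in electronic energy in the gas phase. In the third, set against B3LYP-D3(BJ)/def2-SVP, ωB97X-D/6-311+G(d,p)//B3LYP-D3(BJ)/def2-SVP raises the barrier, counted from the separated molecules, by 5.8 kcal/mol, both in electronic energy in the gas phase.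

What does a surrounding continuum do to the count? Four continuum treatments can be placed around the molecules, in two pairs. For the first pair, going from the gas phase to a conductor-like polarizable continuum model of toluene at B3LYP-D3(BJ)/def2-SVP, in electronic energy, raises the barrier, counted from the separated molecules, by 1.5 kcal/mol, and going from the gas phase to the SMD (solvation model based on density) continuum model of toluene at B3LYP-D3(BJ)/def2-SVP, in electronic energy, raises the barrier, counted from the separated molecules, by 1.6 kcal/mol. For the second pair, going from the gas phase to a conductor-like polarizable continuum model of acetonitrile at B3LYP-D3(BJ)/def2-SVP, in electronic energy, raises the barrier, counted from the separated molecules, by 2.6 kcal/mol, and going from the gas phase to the SMD (solvation model based on density) continuum model of acetonitrile at B3LYP-D3(BJ)/def2-SVP, in electronic energy, raises the barrier, counted from the separated molecules, by 2.7 kcal/mol.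

Where does the step lead, once both new bonds stand? The step has a reaction energy of -66.2 kcal/mol in electronic energy between the minima at the two ends of the path at ωB97M-V/def2-TZVP//B3LYP-D3(BJ)/def2-SVP in the gas phase. The path also carries a reaction energy of -69.7 kcal/mol in electronic energy between the minima at the two ends of the path at B3LYP-D3(BJ)/def2-SVP in the gas phase.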